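What can be trusted before any calculation? Only the drawing. Start there: `C1CC1[N+:3](=[CH2:6])[O-:5].FC(F)(F)[N:2]=[CH2:1]>>FC(F)(F)[N:2]1[O:5][N:3](C2CC2)[CH2:6][CH2:1]1`. In the first partner, N3 stands between C6, a methylene end, and O5. N3 carries a formal positive charge and O5 a formal negative one, and a three-membered carbon ring sits on N3. In the second partner, the trifluoromethyl group sits directly on N2, while C1 is a methylene end bearing only hydrogens. Two bonds form: C6-C1 and O5-N2. C6-N3 drops to a single bond, and C1-N2 drops to a single bond. The product, `FC(F)(F)[N:2]1[CH2:1][CH2:6][N:3](C2CC2)[O:5]1`, is a five-membered ring of N2, O5, N3, C6 and C1, and it keeps both substituents on its nitrogens.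

As drawn, from left to right, this step is a 1,3-dipolar cycloaddition of a nitrone to an imine. This way round is computed here as a rival to the other one; whether partners of these two kinds take it in an experiment is not said here.

At the transition state the reacting atoms form a ring of five atoms, endo: the trifluoromethyl group on N2 points to the side of N3, the dipole's middle atom. How high does that saddle point stand? Is its height one number, or does it depend on the method behind it? And where does the step end?

A barrier means nothing until its terms are stated. The terms first: unless something else is named, an energy here is an electronic energy at ωB97M-V/def2-TZVP on geometries from B3LYP-D3(BJ)/def2-SVP in the gas phase, and a barrier is counted from the separated molecules. On those terms, the saddle point carries a 16.8 kcal/mol barrier in electronic energy above the separated molecules at ωB97M-V/def2-TZVP//B3LYP-D3(BJ)/def2-SVP in the gas phase.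

A sceptic asks next whether that figure survives a change of method. Keep the geometries and change what evaluates them: with the saddle point and the minima on both sides kept as optimised at B3LYP-D3(BJ)/def2-SVP, the barrier in electronic energy above the separated molecules in the gas phase comes to 8.7 kcal/mol at B3LYP-D3(BJ)/def2-SVP, 8.3 kcal/mol at B3LYP-D3(BJ)/6-31G(d), 17.6 kcal/mol at M06-2X/def2-TZVP and 16.8 kcal/mol at ωB97M-V/def2-TZVP.

Each of these figures still has to be set against the level that supplied the geometries. Take the first comparison. Going from B3LYP-D3(BJ)/def2-SVP to B3LYP-D3(BJ)/6-31G(d)//B3LYP-D3(BJ)/def2-SVP, in electronic energy in the gas phase, moves the barrier, counted from the separated molecules, by 0.4 kcal/mol, which counts as about the same. The second comparison asks the same question of another level. Going from B3LYP-D3(BJ)/def2-SVP to M06-2X/def2-TZVP//B3LYP-D3(BJ)/def2-SVP, in electronic energy in the gas phase, raises the barrier, counted from the separated molecules, by 8.9 kcal/mol.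

One question remains open: what separates the two ends of the path? The step has a 4.6 kcal/mol reaction energy in electronic energy between the minima at the two ends of the path at ωB97M-V/def2-TZVP//B3LYP-D3(BJ)/def2-SVP in the gas phase. The step shows a 9.5 kcal/mol reaction energy in electronic energy between the minima at the two ends of the path at B3LYP-D3(BJ)/def2-SVP in the gas phase.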